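Let us put `C[Si](C)(C)C/[CH:9]=[CH:5]/[CH2:4][O:1][CH:3]=[CH2:8]` on the board and read off what sits where. C9 carries a trimethylsilylmethyl group and is double-bonded to C5. C5 is bonded to the methylene carbon C4, and C4 is bonded to O1. On the other side of O1 stands a vinyl group, with C3 on the oxygen and an unsubstituted methylene end at C8. The silicon stands one carbon away from C9.

Now we join the two ends. C8-C9 forms and O1-C4 breaks. In the same step C3-O1 rises to a double bond and C4-C5 rises to a double bond, while C8-C3 drops to a single bond and C5-C9 drops to a single bond. Written out, this Claisen rearrangement is `C[Si](C)(C)C/[CH:9]=[CH:5]/[CH2:4][O:1][CH:3]=[CH2:8]>>C[Si](C)(C)C[C@H:9]([CH2:8][CH:3]=[O:1])[CH:5]=[CH2:4]`.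

Both paths make and break these same bonds. Where, then, is the fork? It lies in the name of the transition state. The six reacting atoms form a ring, a chair on one path and a boat on the other. The chair path ends at `[CH2:4]=[CH:5][C@@H:9]([CH2:8][CH:3]=[O:1])C[Si](C)(C)C` and the boat path at `[CH2:4]=[CH:5][C@H:9]([CH2:8][CH:3]=[O:1])C[Si](C)(C)C`, and these two products are mirror images as drawn, but the ether is achiral, so each path gives both enantiomers.

From the structures alone, what should we look for? The forecaster reasoned that the boat would place the partial double bonds between C3 and C8 and between C5 and C9 eclipsed above one another. The forecaster argued that their filled orbitals would repel there, and that hydrogens at the flagpole positions would press on each other. The forecaster thought that the chair would stagger these contacts. The forecaster judged that the trimethylsilylmethyl group on C9 would stand on the outer edge of the ring in either shape, and that it would bring no special penalty. The forecaster expected that the chair path would have the lower barrier, and it expected the gap to be the typical margin for an acyclic ether of this kind with an outside substituent.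

Energies are given in electronic energy at ωB97M-V/def2-TZVP//B3LYP-D3(BJ)/def2-SVP in the gas phase, unless something else is named, and a barrier is counted from the reactant at its lowest located minimum. On the ranking of the two shapes, the blind forecast that the chair path would have the lower barrier holds: the barrier in electronic energy above the reactant at its lowest located minimum at ωB97M-V/def2-TZVP//B3LYP-D3(BJ)/def2-SVP in the gas phase on the boat path, 37.0 kcal/mol, is higher than that on the chair path, 32.7 kcal/mol. The blind forecast of 5.0 kcal/mol for the gap by which the chair path would lie below the other, both barriers taken in electronic energy above the reactant at its lowest located minimum at ωB97M-V/def2-TZVP//B3LYP-D3(BJ)/def2-SVP in the gas phase, came out 0.7 kcal/mol too large, which counts as a hit.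

The chair path is favoured over the boat path, of the paths computed, and the barrier in electronic energy above the reactant at its lowest located minimum at ωB97M-V/def2-TZVP//B3LYP-D3(BJ)/def2-SVP in the gas phase of the boat path lies 4.3 kcal/mol above that of the chair path. On the board we also keep a second pair of barriers, and the barrier in electronic energy above the reactant at its lowest located minimum at B3LYP-D3(BJ)/def2-SVP in the gas phase on the boat path, 30.6 kcal/mol, is higher than that on the chair path, 27.4 kcal/mol. As for the two products, the reaction energy in electronic energy between the separate, relaxed molecules of the two sides at ωB97M-V/def2-TZVP//B3LYP-D3(BJ)/def2-SVP in the gas phase on the chair path, -13.5 kcal/mol, and that on the boat path, -13.5 kcal/mol, are about the same.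

We turn now to the saddle points themselves. The charges are IAO charges and the bond orders are of Wiberg's kind, in the IAO basis, at B3LYP-D3(BJ)/def2-SVP. At the chair, the optimised structure has lengths of 2.37 Å for C8-C9 and 1.97 Å for O1-C4 at the chair transition state, and at the chair transition state, O1-C4 is further along than C8-C9. The boat saddle point has lengths of 2.45 Å for C8-C9 and 2.04 Å for O1-C4 at the boat transition state, and at the boat transition state, O1-C4 is further along than C8-C9. The transition state is central in both paths.

Setting the forming bond on the two paths side by side, C8-C9 at the chair transition state, 2.37 Å, is shorter than that bond at the boat transition state, 2.45 Å. For the bond that breaks, O1-C4 at the chair transition state, 1.97 Å, is shorter than that bond at the boat transition state, 2.04 Å.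

Now the charges. The two paths are about the same in the charge on O1, the charge on C4 and the charge on C9, all at the transition state. We mark C8 on the board, where the charge on C8 at the chair transition state, -0.33 e, is more positive than that at the boat transition state, -0.36 e.

Does the O1-C4 distance at the transition state go along with the barrier here?

In this pair the lower barrier in electronic energy above the reactant at its lowest located minimum at ωB97M-V/def2-TZVP//B3LYP-D3(BJ)/def2-SVP in the gas phase goes with the shorter O1-C4 distance at the transition state.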